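Let us read the drawing before anything else. The reactant is `[H]/[N:4]=[C:5](\NC)[C:1](C)(O)[NH2:9]`. C1 is a saturated carbon that carries four things: a methyl group, a hydroxyl group, the amino nitrogen N9, and C5. C5 is the neighbouring carbon; it is doubly bonded to the imine nitrogen N4 and also bears a methylamino group. The product is `CN[C:5]1([NH2:9])[NH:4][C:1]1(C)O`, a three-membered ring made of C1, C5 and N4, with N9 now sitting on C5.

Setting the two drawings side by side, we can list what differs. C1-N9 breaks. C5-N9 forms. C1-N4 forms, and that closes the small ring. C5-N4 drops to a single bond. The four reacting atoms C1, N9, C5 and N4 make up a ring of four at the transition state.

What would one expect from the structures alone? The forecaster reasoned that the amino group is a poor leaving group and that the small ring is costly to make. It thought the methylamino group could support positive character at C5 while N9 is only partly bound, and it expected this to help somewhat. The forecaster judged the approach of N4 to C1 to be geometrically awkward, so it expected a high barrier. For the saddle point the forecaster pictured N9 bridging C1 and C5. It expected C5-N9 to be fairly well developed there, since it thought the amidine carbon would stabilise the migrating nitrogen. The forecaster argued that N4 could bond strongly to C1 only once N9 had largely cleared that carbon, so it expected C1-N4 to be the longer contact and C5-N9 to be the further along of the two.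

Now the geometry at the saddle point. The calculation gives 1.58 Å for C5-N9 and 2.31 Å for C1-N4 and 2.14 Å for C1-N9 at the transition state. On the bond from the migrating nitrogen to C5: the forecast of 1.85 Å for C5-N9 came out 0.27 Å too long. On the ring-closing contact: the forecast of 2.05 Å for C1-N4 came out 0.26 Å too short.

How far has each bond come? A word on the yardstick: bond orders are Wiberg bond orders in the IAO basis and charges are IAO charges, at B3LYP-D3(BJ)/def2-SVP on the data set's geometries. For the migrating nitrogen we find that C5-N9 stands at 71% of its change in bond order at the transition state, and C1-N9 stands at 69% of its change in bond order. For the ring closure, C1-N4 stands at 13% of its change in bond order. On the two forming bonds: the blind forecast that C5-N9 would be further along than C1-N4 at the transition state holds: C5-N9 is further along than C1-N4 at the transition state. At C1 itself, C1-N9 is further along than C1-N4 at the transition state. What does C1 look like with both of its nitrogen contacts stretched? The calculation gives C1 with a charge of 0.39 e at the transition state, next to N4 with a charge of -0.75 e. The old double bond shows a bond order of 1.26 for C5-N4. Over the whole set, on average the three forming and breaking bonds stand at 51% of their change in bond order, and the saddle point is central.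

Only now do we ask about the energy, and we fix the convention: unless something else is named, an energy here is an electronic energy at B3LYP-D3/TZVP in the gas phase, and a barrier is counted from the reactant as the data set optimised it on its own. The RGD1 data set reports no path followed from this saddle point at a DFT level; it assigned the saddle point to this reaction with a trained classifier; the energies, at B3LYP-D3/TZVP, are the set's own, and the bond orders and charges are ours, at B3LYP-D3(BJ)/def2-SVP on the set's geometries. How high is the climb? The calculation gives a barrier of 84.7 kcal/mol in electronic energy at B3LYP-D3/TZVP in the gas phase (above the reactant as the data set optimised it on its own). On that height: the blind forecast of 48.0 kcal/mol for the barrier in electronic energy at B3LYP-D3/TZVP in the gas phase (above the reactant as the data set optimised it on its own) came out 36.7 kcal/mol too low. Comparing the two sides, we get a reaction energy in electronic energy at B3LYP-D3/TZVP in the gas phase (between the molecules of the two sides, each as the data set optimised it on its own) that comes to 27.8 kcal/mol. For the way back, from the three-membered ring, the calculation gives a 56.9 kcal/mol reverse barrier in electronic energy at B3LYP-D3/TZVP in the gas phase (above the product as the data set optimised it on its own).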